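Which bonds have to be made and broken in `Cc1ccc([C:5]#[N+:1][CH-:7][C:9](C(F)(F)F)=[O:6])cc1>>Cc1ccc(-[c:5]2[n:1][cH:7][c:9](C(F)(F)F)[o:6]2)cc1`? C5-O6 forms, and nothing breaks as drawn. C9-O6 drops to a single bond, C7-C9 gains double-bond character, and C5-N1, drawn triple on the left, drops to a double bond.

On the left, O6 is the carbonyl oxygen on C9, which also bears the trifluoromethyl group, and C5 bears the methylphenyl ring. The chain runs C5, N1, C7, C9, O6, so the new bond joins its two ends. The product as drawn holds a five-membered ring.

As drawn, from left to right, this step is a ring closure of a C-acyl nitrile ylide to an oxazole.

The open questions concern energy. How high is the saddle point between these two structures? Does its height depend on the kind of energy quoted? From which minimum is it counted? Where does the step end?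

What follows is electronic energy at ωB97M-V/def2-TZVP on geometries from B3LYP-D3(BJ)/def2-SVP in the gas phase, with each barrier counted from the reactant at its lowest located minimum, wherever nothing else is named.

That count places the saddle point at a barrier of 0.8 kcal/mol above the reactant at its lowest located minimum, in electronic energy at ωB97M-V/def2-TZVP//B3LYP-D3(BJ)/def2-SVP in the gas phase.

What becomes of this number once the vibrations enter? Zero-point energy comes in first, and the saddle point then lies at a barrier of 0.7 kcal/mol above the reactant at its lowest located minimum, in electronic energy with zero-point energy at ωB97M-V/def2-TZVP//B3LYP-D3(BJ)/def2-SVP in the gas phase. Next in the line stands a barrier of 0.1 kcal/mol above the reactant at its lowest located minimum, in enthalpy at ωB97M-V/def2-TZVP//B3LYP-D3(BJ)/def2-SVP in the gas phase. The harmonic vibrations then lead to a barrier of 1.3 kcal/mol above the reactant at its lowest located minimum, in free energy (harmonic, 1 atm) at ωB97M-V/def2-TZVP//B3LYP-D3(BJ)/def2-SVP in the gas phase.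

The soft vibrations can be handled in another way. The treatment of low modes after Grimme gives each vibration an entropy between that of a harmonic oscillator and that of a free rotor, nearer the rotor the softer the vibration, while zero-point energy and enthalpy stay harmonic. For this saddle point, that treatment leads to a barrier of 1.2 kcal/mol above the reactant at its lowest located minimum, in free energy (low modes after Grimme, 1 atm) at ωB97M-V/def2-TZVP//B3LYP-D3(BJ)/def2-SVP in the gas phase.

What does the standard state do? The harmonic treatment comes out at a barrier of 1.3 kcal/mol above the reactant at its lowest located minimum, in free energy (harmonic, 1 M) at ωB97M-V/def2-TZVP//B3LYP-D3(BJ)/def2-SVP in the gas phase. The treatment of the low modes comes out at a barrier of 1.2 kcal/mol above the reactant at its lowest located minimum, in free energy (low modes after Grimme, 1 M) at ωB97M-V/def2-TZVP//B3LYP-D3(BJ)/def2-SVP in the gas phase.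

And at the level that supplied the geometries, how far does this last kind of energy stand from the electronic energy? At B3LYP-D3(BJ)/def2-SVP in the gas phase, free energy (low modes after Grimme, 1 M) in place of electronic energy moves the barrier, counted from the reactant at its lowest located minimum, by 0.4 kcal/mol: the two values count as about the same.

From where is the barrier counted? So far the zero has been the reactant at its lowest located minimum. The path itself opens at a reactant-side minimum, and from there the saddle point stands at a barrier of 0.8 kcal/mol above the minimum at the reactant end of the path, in electronic energy at ωB97M-V/def2-TZVP//B3LYP-D3(BJ)/def2-SVP in the gas phase.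

Where does the step lead? The step has a reaction energy of -46.5 kcal/mol between the minima at the two ends of the path, in electronic energy at ωB97M-V/def2-TZVP//B3LYP-D3(BJ)/def2-SVP in the gas phase. It also has a reaction energy of -38.6 kcal/mol between the minima at the two ends of the path, in electronic energy at B3LYP-D3(BJ)/def2-SVP in the gas phase.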